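Groups first, on this scheme: `N#CC/[CH:9]=[S+:5]/[O-:2].FC(F)(F)[C:4]#[CH:6]>>N#CC[C@@H:9]1[S:5][O:2][CH:6]=[C:4]1C(F)(F)F`. As drawn, from left to right, this step is a 1,3-dipolar cycloaddition of a sulfine (a thiocarbonyl oxide) to an alkyne.

On the sulfine, C9 carries one hydrogen and a cyanomethyl group, with a methylene standing between C9 and the cyano group. C9 is double-bonded to S5, and S5 bears O2. The drawing puts a formal plus charge on S5 and a formal minus charge on O2. On the alkyne, C4 carries the trifluoromethyl group and C6 carries a hydrogen, with C4 and C6 joined by the triple bond. This is a terminal alkyne, and C6 is its open end. Neither the cyanomethyl group nor the trifluoromethyl group has a labelled atom in it: both come along as substituents on the carbons that react.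

Now the bonds, as a chemist reads them off the two sides of the arrow. C9-C4 forms, which ties the carbon bearing the cyanomethyl group to the carbon bearing the trifluoromethyl group. O2-C6 forms, which ties the oxygen to the end of the alkyne that bears the hydrogen. C9-S5 drops to a single bond. C4-C6, a triple bond in the alkyne, is drawn as a double bond in the product. S5-O2 is drawn as a single bond on both sides, and the formal charges on S5 and O2 are gone from the drawing. At the saddle point the reacting atoms form a ring of five atoms.

What is new in the product is a five-membered ring with sulfur and oxygen as neighbours. C9 is now a stereocentre, bonded to hydrogen, the cyanomethyl group, S5 and C4, and C6 now bears O2 beside its hydrogen.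

Electronic energies in the gas phase, barriers from the separated molecules; both levels on geometries from B3LYP-D3(BJ)/def2-SVP. Between M06-2X/def2-TZVP and ωB97M-V/def2-TZVP this step's barrier moves by -0.3 kcal/mol: from 16.7 kcal/mol to 16.4 kcal/mol. The class's own record, 511 steps computed alike: a median move of -0.5 kcal/mol, eight of ten from -1.1 kcal/mol to +0.2 kcal/mol: this step lies inside that span. Between M06-2X/def2-TZVP and ωB97M-V/def2-TZVP the class's median move is small, -0.5 kcal/mol: on a next step of this class computed alike it is the allowance that counts: 0.7 kcal/mol around the barrier at M06-2X/def2-TZVP with the median added, as in eight of ten or more of these steps. Tried on this step: 16.2 kcal/mol expected, 16.4 kcal/mol found at ωB97M-V/def2-TZVP: off by 0.2 kcal/mol, inside the allowance.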